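The forecaster looked at the nitro group on the alkene in this drawing: `Fc1ccc([N:7]=[N+:8]=[N-:9])cc1.O=[N+]([O-])[CH:4]=[CH2:2]>>O=[N+]([O-])[C@@H:4]1[N:9]=[N:8][N:7](c2ccc(F)cc2)[CH2:2]1`. As drawn, from left to right, this step is a 1,3-dipolar cycloaddition of an azide to an alkene. Partner A is `[N-:9]=[N+:8]=[N:7]c1ccc(F)cc1`, which bears N7, N8 and N9, and partner B is `[CH2:2]=[CH:4][N+](=O)[O-]`, which bears C2 and C4. Partner A has three nitrogens in a row, with the fluorophenyl ring on N7. Partner B has a double bond between C2 and C4, with the nitro group on C4. The product ring has five atoms. In that ring N9 is joined to C4 and N7 is joined to C2.

The forecaster reasoned that the nitro group would make partner B strongly electron-poor, and it expected the main flow of electrons to run from partner A into partner B. The forecaster mistook N9 for the richest site of partner A, which in an azide is the substituted nitrogen, here N7, and judged that C2 would be the most electrophilic site of partner B. From that mistake about N9, the forecaster thought the pairing in the drawing mismatched (it is in fact matched), so it expected the two new bonds to be unequal at the transition state. The forecaster reasoned that N7-C2 should be the shorter of the two, since C2 would be the site where partner B accepts electrons. N9-C4 was expected to be somewhat longer, because C4 would be less willing to accept N9 with the nitro group on it. Both lengths should sit in the usual range for forming carbon-nitrogen bonds. The forecaster reasoned that two pi bonds would give way to two new single bonds in a strongly exergonic step, so it expected an early transition state with the ring still open. The forecaster reasoned that the loss of entropy on bringing two molecules together would add a free-energy penalty to the electronic barrier.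

Now the calculation. The optimised structure has an N7-C2 distance of 2.01 Å at the transition state. The forecast of 2.20 Å for N7-C2 is 0.19 Å longer than the calculated value. At the other end of partner A stands an N9-C4 distance of 2.20 Å. The forecast of 2.32 Å for N9-C4 is 0.12 Å longer than the calculated value and counts as a hit. For scale, the path offers an N7-C2 distance of 1.46 Å at the product end of the path and an N9-C4 distance of 1.48 Å.

How far have the bonds come at the saddle point? The charges are IAO charges and the bond orders are of Wiberg's kind, in the IAO basis, at B3LYP-D3(BJ)/def2-SVP. The structure carries N7-C2 with a bond order of 0.41 at the transition state and N9-C4 with a bond order of 0.32. N7-C2 has covered 42% of the way to its product bond order, and N9-C4 has covered 32% of the way to its product bond order. Within the two partners stand C2-C4 with a bond order of 1.48 and N9-N8 with a bond order of 2.16. On average the two forming bonds stand at 37% of their change in bond order, with a synchronicity of 0.86 at the transition state. The blind forecast that the transition state would be early holds: the saddle point is early. The path has a single stage.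

Turning to the orbitals, the gap from the HOMO of partner A to the LUMO of partner B at B3LYP-D3(BJ)/def2-SVP, 3.7 eV, is smaller than the gap from the HOMO of partner B to the LUMO of partner A at B3LYP-D3(BJ)/def2-SVP, 7.0 eV. Partner A has given up 0.08 e of charge at the transition state, and partner B has taken up 0.08 e of charge at the transition state.

What remains is the energy. The setting, unless another is named: free energy (low modes after Grimme, 1 M), ωB97M-V/def2-TZVP//B3LYP-D3(BJ)/def2-SVP, the gas phase, with a barrier measured from the separated molecules. Reshaping each partner has its price: the electronic distortion energy of partner B at B3LYP-D3(BJ)/def2-SVP in the gas phase, 8.1 kcal/mol, is smaller than that of partner A, 21.9 kcal/mol. Against that stands an electronic interaction energy of -20.0 kcal/mol between the two distorted partners at the transition state at B3LYP-D3(BJ)/def2-SVP in the gas phase. Across the whole step the calculation has a reaction energy of -12.9 kcal/mol at ωB97M-V/def2-TZVP//B3LYP-D3(BJ)/def2-SVP in the gas phase, in free energy (low modes after Grimme, 1 M), between the separate, relaxed molecules of the two sides. Electronic energy yields a 10.1 kcal/mol barrier at B3LYP-D3(BJ)/def2-SVP in the gas phase, in electronic energy, above the separated molecules. The free-energy profile has a 27.8 kcal/mol barrier at ωB97M-V/def2-TZVP//B3LYP-D3(BJ)/def2-SVP in the gas phase, in free energy (low modes after Grimme, 1 M), above the separated molecules. The blind forecast of 29.0 kcal/mol for the barrier in free energy (low modes after Grimme, 1 M) above the separated molecules at ωB97M-V/def2-TZVP//B3LYP-D3(BJ)/def2-SVP in the gas phase lies 1.2 kcal/mol over the calculated value and counts as a hit.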